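`c1ccc(-n2nnc(C[C:3](c3ccccc3)=[O:6])n2)cc1.[IrH+:4]<-1<-2<-3<-4<-5([N:1](CC[NH2:5]5)S(=O)(=O)C)<-[c]5(C)[c]4(C)[c]1(C)[c-]3(C)[c]25C`

Start with the organic partner, a ketone: C3 carries O6, a phenyl ring and a methylene group, and that methylene leads on to a tetrazole ring with a second phenyl ring on one of its nitrogens. Here is the step you will follow: `c1ccc(-n2nnc(C[C:3](c3ccccc3)=[O:6])n2)cc1.[IrH+:4]<-1<-2<-3<-4<-5([N:1](CC[NH2:5]5)S(=O)(=O)C)<-[c]5(C)[c]4(C)[c]1(C)[c-]3(C)[c]25C>>c1ccc(-n2nnc(C[C@@H:3](c3ccccc3)[OH:6])n2)cc1.[Ir+:4]1<-2<-3<-4<-5(<-[c]6(C)[c-]5([c]4([c]3(C)[c]26C)C)C)[NH:5]CC[N:1]1S(=O)(=O)C`

Where is this ketone bound? The two molecules make up a single complex at the start and at the end. Energies and coordinates are those of a neural network potential named OrbMol v2.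

What sits on the metal? In the starting complex Ir4 carries pentamethylcyclopentadienyl and a mesylated ethylenediamine. You can read the rest off the labels: N1 and N5 are joined by an ethylene bridge, both are bonded to Ir4, and together they form a ring through the metal. The sulfonyl group sits on N1, H5 on N5, and H4 on Ir4. An arrow shows a ligand atom that lends electrons to the metal, and neighbouring carbons with arrows are held side-on as one unit. The charges drawn on the metal and on its ring cancel, and the complex is neutral.

Which atoms move? The drawing shows a transfer of two hydrogens, one from iridium and one from nitrogen, to a carbonyl group. As drawn, C3-H4 and O6-H5 form while Ir4-H4 and N5-H5 break. The organic product is a secondary alcohol, and C3 is now a drawn stereocentre.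

What does the drawing leave open? You cannot tell from it how far each hydrogen has travelled at the top, or what the climb costs.

Follow H4, the hydrogen on Ir4, before anything else. Ir4-H4 goes from 1.60 Å at the outset to 1.94 Å at the top. At the top C3-H4 is 1.23 Å, at the finish 1.10 Å. The angle Ir4-H4-C3 is 153° at the top. The hydride still bridges metal and carbon at the saddle point, nearer to carbon, while the proton is on the move.

And H5? At the outset N5-H5 is 1.02 Å, at the top 1.12 Å. The saddle-point length of O6-H5 is left out, as the method fixes it less well. At the finish O6-H5 measures 0.98 Å.

What happens to the heavy atoms around them? At the outset O6-C3 is 1.22 Å, at the top 1.32 Å, at the finish 1.41 Å. At the outset Ir4-N5 is 2.14 Å, at the top 2.10 Å, at the finish 1.99 Å, and at the top Ir4-N1 is 2.08 Å; it is 2.13 Å at the outset and 2.01 Å at the finish.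

Now turn to the energies. OrbMol v2 approximates ωB97M-V/def2-TZVPD, and a small network trained at that level on similar steps corrected its electronic energies. What does the step cost you? The measure is gas-phase electronic energy, from the first minimum. The step asks for a climb of 20.6 kcal/mol to the saddle point. The start is one located arrangement of the partners, in one conformer, which need not be the lowest. And where does it finish? The end lies 2.9 kcal/mol above the start. The electronic energies contain no zero-point energy, while a hydrogen moves in this step. The other steps of the cycle were not computed.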